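`COC(=O)[C:2]1=[C:9](c2cc(F)cc(F)c2)[C@@H:8]2O[C@H:5]1[CH:6]=[CH:3]2`

The ester group sits on C2. The difluorophenyl group sits on C9. C2 and C9 share a ring double bond. Next to C2 stands the bridgehead C5, and next to C9 stands the bridgehead C8. Each bridgehead carries one hydrogen, and one oxygen bridges the two. The other double bond joins C6 and C3, and those two carbons carry nothing but hydrogen. C6 hangs on C5. C3 hangs on C8. I write the step out before I go on: `COC(=O)[C:2]1=[C:9](c2cc(F)cc(F)c2)[C@@H:8]2O[C@H:5]1[CH:6]=[CH:3]2>>COC(=O)[c:2]1[c:9](-c2cc(F)cc(F)c2)[cH:8]o[cH:5]1.[CH:3]#[CH:6]`.

As drawn, from left to right, this step is a retro-Diels-Alder loss of an alkyne from a 7-oxanorbornadiene to a furan.

I read the bonds next. Two bonds break: C8-C3 and C5-C6. That frees C3 and C6 as the alkyne `[CH:3]#[CH:6]`, and C6-C3 becomes a triple bond. The oxygen stays behind with C2, C9, C5 and C8 in the furan `COC(=O)[c:2]1[cH:5]o[cH:8][c:9]1-c1cc(F)cc(F)c1`. There C8-C9 and C2-C5 gain double-bond character, and C9-C2 drops to a single bond. So six bonds are in play, and I have to follow two of them closely: the two that break.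

What should this step cost? The forecaster reasoned that both bonds would have to stretch a long way before the new pi systems could develop. It thought the bare alkyne would offer the transition state no stabilisation.

Which bond should go ahead? The forecaster reasoned that the growing pi density would spread into the ester group better than into the twisted aryl ring. It expected C5-C6 to change before C8-C3. Both bonds should still move in one concerted motion through one transition state, with no intermediate on the way.

Where should that transition state lie? The forecaster thought the furan would be only partly developed there. It assumed the two bonds would be stretched well beyond their equilibrium lengths. The forecaster concluded that the transition state would sit near the middle of the path.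

Now I need a yardstick. Energies are given in electronic energy at B3LYP-D3(BJ)/def2-SVP in the gas phase, unless something else is named, and a barrier is counted from the minimum at the reactant end of the path. By bond order is meant the Wiberg bond order in the IAO basis.

I look at C8-C3 and C5-C6 near the start. 4% into the stretch of the path in which the bonds change, the electronic energy at B3LYP-D3(BJ)/def2-SVP in the gas phase stands at 6.5 kcal/mol above the minimum at the reactant end of the path; C8-C3 is 1.70 Å long (bond order 0.89), C5-C6 is 1.63 Å long (0.92).

I note both lengths and both bond orders, then I go straight to the top of the climb. How high is the top? The calculation gives a barrier in electronic energy above the minimum at the reactant end of the path at B3LYP-D3(BJ)/def2-SVP in the gas phase that comes to 38.7 kcal/mol. Next to it stands a barrier in electronic energy above the minimum at the reactant end of the path at ωB97M-V/def2-TZVP//B3LYP-D3(BJ)/def2-SVP in the gas phase that comes to 42.6 kcal/mol. As to the height, the blind forecast of 31.0 kcal/mol for the barrier in electronic energy above the minimum at the reactant end of the path at B3LYP-D3(BJ)/def2-SVP in the gas phase came out 7.7 kcal/mol too low.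

I commit to that number for the path and ask for the place. Where on the path is the top? The transition state lies at 53% of the stretch of the path in which the bonds change. What do the two breaking bonds look like there? 53% into the stretch of the path in which the bonds change, the electronic energy at B3LYP-D3(BJ)/def2-SVP in the gas phase stands at 38.7 kcal/mol above the minimum at the reactant end of the path; C8-C3 is 2.22 Å long (bond order 0.36), C5-C6 is 2.11 Å long (0.40). Their standing at that point is the next thing to pin down. C8-C3 and C5-C6 are about equally far along at the transition state. On the place of the saddle point, the blind forecast that the transition state would be central does not hold: judged by how far the bond changes have come, the transition state is late.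

How many stages do I count? The forecast that the path would run in one stage holds: the path has a single stage.

Do the two bonds change together or one after the other? I mark one landmark on each bond. C8-C3 reaches half of its change at 44% of the stretch of the path in which the bonds change. C5-C6 reaches half of its change at 47% of that stretch. For the sequence, the blind forecast that C5-C6 would change before C8-C3 along the path stays open: the calculation does not settle it.

I have one more place to look at: the far side of the top, with the same two bonds in view. 95% into the stretch of the path in which the bonds change, the electronic energy at B3LYP-D3(BJ)/def2-SVP in the gas phase stands at 25.0 kcal/mol above the minimum at the reactant end of the path; C8-C3 is 2.62 Å long (bond order 0.06), C5-C6 is 2.55 Å long (0.06). The point at 95% of that stretch is not the path's end: its energy stands 10.3 kcal/mol above the minimum at the product end of the path. The step carries a 14.7 kcal/mol reaction energy in electronic energy between the minima at the two ends of the path at B3LYP-D3(BJ)/def2-SVP in the gas phase.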